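`C[N:2]1[C:7](=[O:3])[C:1](=O)[C:6](C2CC2)=[C:8]1C(F)(F)F`

Draw the ring out and see what hangs on it. It has five atoms. N2 carries a methyl group, C6 a cyclopropyl group and C8 a trifluoromethyl group, while C7 and C1 are two neighbouring carbonyl carbons. C7 bears O3 and sits between N2 and C1. The reaction as drawn is `C[N:2]1[C:7](=[O:3])[C:1](=O)[C:6](C2CC2)=[C:8]1C(F)(F)F>>C/[N:2]=[C:8](\C(F)(F)F)[C:6](C1CC1)=[C:1]=O.[C-:7]#[O+:3]`. The step drawn here, read from left to right, is a loss of carbon monoxide from a pyrrole-2,3-dione to an imidoylketene. Reading the two sides against each other, N2-C7 breaks and C7-C1 breaks, so C7 leaves with O3 as a free molecule, and C7-O3 rises to a triple bond. On the chain left behind, N2-C8 rises to a double bond, C1-C6 rises to a double bond and C6-C8 drops to a single bond. C1 ends up as the middle carbon of the ketene, with the cyclopropyl group still on C6 and the trifluoromethyl group still on C8.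

The forecaster judged C7-C1 the weaker bond because it joined two carbonyl carbons. It thought N2-C7 an amide bond strengthened by the nitrogen lone pair. The forecaster expected C7-C1 to break first and N2-C7 to lengthen only once the ketene had largely formed. It pictured that as a path in two stages. The forecaster reasoned that the electronic energy would rise along the path because a free diatomic left the ring. It reasoned that the transition state should therefore lie late. The forecaster guessed a figure for the barrier as well.

Now follow the path. The setting, unless another is named: electronic energy, B3LYP-D3(BJ)/def2-SVP, the gas phase, with a barrier measured from the minimum at the reactant end of the path. Bond orders are Wiberg bond orders in the IAO basis. The two bonds to watch are those at C7, namely N2-C7 and C7-C1. 2% of the way along the stretch of the path in which the bonds change, the electronic energy at B3LYP-D3(BJ)/def2-SVP in the gas phase lies 10.3 kcal/mol above the minimum at the reactant end of the path; N2-C7 measures 1.41 Å (bond order 1.09), C7-C1 measures 1.69 Å (0.80).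

Where does the transition state lie? The transition state lies at 58% of the stretch of the path in which the bonds change. Back at C7, 58% of the way along the stretch of the path in which the bonds change, the electronic energy at B3LYP-D3(BJ)/def2-SVP in the gas phase lies 50.5 kcal/mol above the minimum at the reactant end of the path; N2-C7 measures 2.10 Å (bond order 0.30), C7-C1 measures 2.29 Å (0.23). How far have the two breaking bonds gone there? The blind forecast that the transition state would be late holds: the two breaking bonds have made 75% of their change in bond order at the transition state, on average: by that measure (under 40% early, over 60% late) it is late; where it lies on the way, in per cent of the stretch, is another measure.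

Where does each bond stand along the stretch? N2-C7 is half changed at 38% of the stretch of the path in which the bonds change, and C7-C1 is half changed at 42% of that stretch. The blind forecast that C7-C1 would change before N2-C7 along the path stays open: the calculation does not settle it. Turning to the overall shape of the path, the forecast that the path would run in two stages does not hold: the path runs in one stage.

From the point at 58% of the stretch of the path in which the bonds change, the energy has 9.8 kcal/mol yet to fall to the minimum at the product end of the path. The calculation gives a 40.7 kcal/mol reaction energy in electronic energy between the minima at the two ends of the path at B3LYP-D3(BJ)/def2-SVP in the gas phase.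

How high is the climb? The calculation arrives at a barrier of 47.8 kcal/mol in electronic energy above the minimum at the reactant end of the path at ωB97M-V/def2-TZVP//B3LYP-D3(BJ)/def2-SVP in the gas phase. The path itself carries a barrier of 50.5 kcal/mol in electronic energy above the minimum at the reactant end of the path at B3LYP-D3(BJ)/def2-SVP in the gas phase. The blind forecast of 37.0 kcal/mol for the barrier in electronic energy above the minimum at the reactant end of the path at B3LYP-D3(BJ)/def2-SVP in the gas phase turned out 13.5 kcal/mol too low. This step's reaction energy is better taken from ωB97M-V/def2-TZVP, which on the same geometries gives +30.9 kcal/mol.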